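Which groups sit on the reacting atoms of `Fc1ccc([N:6]=[N+:9]=[N-:7])cc1.CS[C:1]#[C:8]C>>CS[c:1]1[n:7][n:9][n:6](-c2ccc(F)cc2)[c:8]1C`? The aryl ring with its fluorine stands on N6, N9 is the middle nitrogen of the azide, and N7 is its bare end. On the alkyne the methylthio group stands on C1 and the methyl group on C8.

Which bonds are new? Two bonds form, N6-C8 and N7-C1. The product `CSc1nnn(-c2ccc(F)cc2)c1C` holds a ring of five atoms, three nitrogens and two carbons.

The step drawn here, read from left to right, is a 1,3-dipolar cycloaddition of an azide to an alkyne.

How high should the barrier be? The forecaster thought the step would be intrinsically slow because the alkyne must bend and the azide must lose its linearity. It reasoned that two substituents on the alkyne would add some cost. The lone pair of the methylthio group was expected to trim the climb somewhat. The forecaster judged the remote fluorine to have little net effect.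

How much energy should the step release? The forecaster reasoned that two pi bonds traded for two sigma bonds would release a great deal. The new aromatic ring should add to that release. Substituents on both alkyne carbons should take a slight amount back.

What does the calculation say about the climb? Energies are given in electronic energy at ωB97M-V/def2-TZVP//B3LYP-D3(BJ)/def2-SVP in the gas phase, unless something else is named, and a barrier is counted from the separated molecules. For this pair of molecules it arrives at a barrier in electronic energy above the separated molecules at ωB97M-V/def2-TZVP//B3LYP-D3(BJ)/def2-SVP in the gas phase that comes to 19.9 kcal/mol. The blind forecast of 26.0 kcal/mol for the barrier in electronic energy above the separated molecules at ωB97M-V/def2-TZVP//B3LYP-D3(BJ)/def2-SVP in the gas phase was 6.1 kcal/mol too high.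

Is there a second place to start the count? The reactant end of the path is a complex of the two partners, a zero of its own. This second zero yields a barrier in electronic energy above the complex of the two partners at ωB97M-V/def2-TZVP//B3LYP-D3(BJ)/def2-SVP in the gas phase that comes to 25.9 kcal/mol.

How far does the number move when the geometries stay and the level changes? The barrier in electronic energy above the separated molecules in the gas phase, always with the saddle point and the minima on both sides as optimised at B3LYP-D3(BJ)/def2-SVP, comes to 14.5 kcal/mol at B3LYP-D3(BJ)/def2-SVP, 14.8 kcal/mol at PBE0-D3(BJ)/def2-SVP, 17.5 kcal/mol at PBE0-D3(BJ)/def2-TZVP, 22.5 kcal/mol at ωB97X-D/def2-TZVP and 19.9 kcal/mol at ωB97M-V/def2-TZVP. Each of the other levels can also be set against the one that made the geometries. For the first of them, set against B3LYP-D3(BJ)/def2-SVP, PBE0-D3(BJ)/def2-SVP//B3LYP-D3(BJ)/def2-SVP moves the barrier, counted from the separated molecules, by 0.3 kcal/mol, which counts as about the same, both in electronic energy in the gas phase. The next comparison reads in the same way: set against B3LYP-D3(BJ)/def2-SVP, PBE0-D3(BJ)/def2-TZVP//B3LYP-D3(BJ)/def2-SVP raises the barrier, counted from the separated molecules, by 3.0 kcal/mol, both in electronic energy in the gas phase. For the last of the three, set against B3LYP-D3(BJ)/def2-SVP, ωB97X-D/def2-TZVP//B3LYP-D3(BJ)/def2-SVP raises the barrier, counted from the separated molecules, by 8.0 kcal/mol, both in electronic energy in the gas phase.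

Where does the step lead? The path reaches a reaction energy of -64.5 kcal/mol in electronic energy between the minima at the two ends of the path at ωB97M-V/def2-TZVP//B3LYP-D3(BJ)/def2-SVP in the gas phase. The geometry's own level has a reaction energy of -61.5 kcal/mol in electronic energy between the minima at the two ends of the path at B3LYP-D3(BJ)/def2-SVP in the gas phase. The calculation also holds a reaction energy of -70.5 kcal/mol in electronic energy between the separate, relaxed molecules of the two sides at ωB97M-V/def2-TZVP//B3LYP-D3(BJ)/def2-SVP in the gas phase. The blind forecast of -56.0 kcal/mol for the reaction energy in electronic energy between the separate, relaxed molecules of the two sides at ωB97M-V/def2-TZVP//B3LYP-D3(BJ)/def2-SVP in the gas phase was 14.5 kcal/mol too high.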